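Student: When someone quotes the barrier of this rearrangement, which number do they mean?

Let us begin with the molecule itself, `CNC(=O)[C@H:3]([CH:9]=[CH2:6])[O:1][C:4](OC)=[CH2:8]`. C3 carries three things besides its hydrogen: the methylamide group, the vinyl group made of C9 and C6, and the oxygen O1. O1 is bonded on its other side to C4, and C4 bears a methoxy group and the terminal methylene C8. Going round from O1 through C3, C9, C6, C8 and C4, the reacting atoms form a ring of six at the transition state, and the calculation finds it as a chair. In the product `CNC(=O)/[CH:3]=[CH:9]/[CH2:6][CH2:8][C:4](OC)=[O:1]` the changes can be read off directly. C8-C6 forms. O1-C3 breaks. C4-O1 rises to a double bond, which turns C4 into the carbon of a methyl ester. C3-C9 rises to a double bond next to the amide. C8-C4 drops to a single bond, and C9-C6 drops to a single bond.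

That is one saddle point. How high does it stand, in which kind of energy, and counted from where? A convention is needed at this point: the level is ωB97M-V/def2-TZVP//B3LYP-D3(BJ)/def2-SVP in the gas phase and the energies are given in electronic energy, unless something else is named; a barrier is counted from the reactant at its lowest located minimum.

Under that convention the computed climb is a barrier of 24.8 kcal/mol in electronic energy above the reactant at its lowest located minimum at ωB97M-V/def2-TZVP//B3LYP-D3(BJ)/def2-SVP in the gas phase.

Now the kind of energy, one rung at a time. As for the vibrations at rest, going from electronic energy to electronic energy with zero-point energy at B3LYP-D3(BJ)/def2-SVP in the gas phase lowers the barrier, counted from the reactant at its lowest located minimum, by 1.3 kcal/mol. The next rung is the enthalpy. The enthalpy of activation is the difference in heat content between the transition state and the reactant, that is, the electronic energy gap together with the zero-point and thermal contributions of both. For this molecule, going from electronic energy to enthalpy at B3LYP-D3(BJ)/def2-SVP in the gas phase lowers the barrier, counted from the reactant at its lowest located minimum, by 1.5 kcal/mol. What does the free energy do? Here going from electronic energy to free energy (harmonic, 1 atm) at B3LYP-D3(BJ)/def2-SVP in the gas phase moves the barrier, counted from the reactant at its lowest located minimum, by 0.5 kcal/mol, which counts as about the same. The soft vibrations can be handled in another way, and then going from electronic energy to free energy (low modes after Grimme, 1 atm) at B3LYP-D3(BJ)/def2-SVP in the gas phase moves the barrier, counted from the reactant at its lowest located minimum, by 1.0 kcal/mol, which counts as about the same. With that treatment the optimised structures lead to a barrier of 23.8 kcal/mol in free energy (low modes after Grimme, 1 atm) above the reactant at its lowest located minimum at ωB97M-V/def2-TZVP//B3LYP-D3(BJ)/def2-SVP in the gas phase.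

Next comes the starting point of the count. There is one molecule here, and the path that leads away from the saddle point ends on the reactant side in a minimum. What does the climb come to when that minimum is the starting point? The result is a barrier of 20.4 kcal/mol in electronic energy above the minimum at the reactant end of the path at ωB97M-V/def2-TZVP//B3LYP-D3(BJ)/def2-SVP in the gas phase.

Finally the standard state: which value goes with the harmonic free energy at the other reference concentration? The calculation gives a barrier of 24.3 kcal/mol in free energy (harmonic, 1 M) above the reactant at its lowest located minimum at ωB97M-V/def2-TZVP//B3LYP-D3(BJ)/def2-SVP in the gas phase.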